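`CC[N+:9](=[CH2:5])[O-:7].COC(=O)OC[C:2]#[CH:8]`

C5 of the nitrone `CC[N+:9](=[CH2:5])[O-:7]` carries two hydrogens, N9 carries an ethyl group, and O7 carries the formal negative charge. Its partner in the methoxycarbonyloxy member is `COC(=O)OC[C:2]#[CH:8]`, and its partner in the oxazol-2-yl member is `c1coc(C[C:2]#[CH:8])n1`. Both partners end in a bare terminal alkyne carbon, C8, and both have a methylene group on the internal alkyne carbon, C2.

What happens to these atoms? The reaction of the methoxycarbonyloxy member is drawn as `CC[N+:9](=[CH2:5])[O-:7].COC(=O)OC[C:2]#[CH:8]>>CC[N:9]1[CH2:5][CH:8]=[C:2](COC(=O)OC)[O:7]1`, and the oxazol-2-yl member follows the same scheme. C5-C8 forms and O7-C2 forms, which closes a ring of five atoms.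

Where does the change sit? It sits on the methylene attached to C2, an atom that takes on a new bond. In the methoxycarbonyloxy member an oxygen stands on that methylene. In the oxazol-2-yl member the methylene holds the ring carbon that lies between the ring nitrogen and the ring oxygen.

What would such a change do to the barrier? The forecaster reasoned that neither group could conjugate with the triple bond across the methylene. It reasoned that an inductive pull through the methylene would remain. The forecaster judged the oxygen on the methylene to be strongly electronegative, and it expected that oxygen to lower the accepting orbital of the alkyne. That should lower the barrier of a cycloaddition driven by the filled orbital of the nitrone. The forecaster thought the oxazole ring would pull as well, but it expected a weaker pull, since the ring acts through a carbon. The forecaster expected the two barriers to be about the same, with the methoxycarbonyloxy member marginally lower.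

The level here is ωB97M-V/def2-TZVP//B3LYP-D3(BJ)/def2-SVP in the gas phase and the kind of energy electronic energy, save where another is named; a barrier is measured from the separated molecules. The blind forecast that the two barriers would come out about the same does not hold: the barrier in electronic energy above the separated molecules at ωB97M-V/def2-TZVP//B3LYP-D3(BJ)/def2-SVP in the gas phase for the methoxycarbonyloxy member, 9.6 kcal/mol, is lower than that for the oxazol-2-yl member, 11.5 kcal/mol. On the size of the gap, the blind forecast of 0.4 kcal/mol for the gap between the two barriers in electronic energy above the separated molecules at ωB97M-V/def2-TZVP//B3LYP-D3(BJ)/def2-SVP in the gas phase came out 1.5 kcal/mol too small. In the calculation, the barrier in electronic energy above the separated molecules at ωB97M-V/def2-TZVP//B3LYP-D3(BJ)/def2-SVP in the gas phase of the oxazol-2-yl member lies 1.9 kcal/mol above that of the methoxycarbonyloxy member.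

How far has each member come at its transition state? By bond order is meant the Wiberg bond order in the IAO basis, by charge the IAO charge, at B3LYP-D3(BJ)/def2-SVP. The two members are about the same in the mean share of their change in bond order that the two forming bonds have made, the charge on C5, the charge on O7, the charge on C8 and the synchronicity, all at the transition state. The transition state is early in both members.

The varied group hangs on the methylene at C2. The atom to ask about next is C2. At this atom the methoxycarbonyloxy member shows a charge of 0.01 e on C2 at the transition state of the methoxycarbonyloxy member, and the oxazol-2-yl member shows a charge of 0.03 e on C2 at the transition state of the oxazol-2-yl member.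

Where does the step end? The reaction energy in electronic energy between the separate, relaxed molecules of the two sides at ωB97M-V/def2-TZVP//B3LYP-D3(BJ)/def2-SVP in the gas phase for the methoxycarbonyloxy member, -52.7 kcal/mol, and that for the oxazol-2-yl member, -52.2 kcal/mol, are about the same.

And the barriers at the level of the geometries? The barrier in electronic energy above the separated molecules at B3LYP-D3(BJ)/def2-SVP in the gas phase for the methoxycarbonyloxy member, 4.0 kcal/mol, is lower than that for the oxazol-2-yl member, 5.3 kcal/mol.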